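A: We stand at the reactant end, with every bond as drawn in `CO[C:3](C[N:8](N)[CH:9](C)[CH3:4])=[O:6]>>C[CH:9]=[CH2:4].CO[C:3]1([OH:6])C[N:8]1N`. The reactant is `CO[C:3](=[O:6])C[N:8](N)[CH:9](C)[CH3:4]`. The ester carbon C3 carries the carbonyl oxygen O6 and a methoxy group. A methylene group links C3 to N8, and N8 also carries an amino group and the isopropyl carbon C9. C4 is one of the two methyl carbons on C9, and H4 is bonded to C4.

B: And on the right of the arrow?

A: Two molecules. One is the three-carbon alkene `[CH2:4]=[CH:9]C`, which holds C9 and C4. The other is `CO[C:3]1([OH:6])C[N:8]1N`, with a three-membered ring of two carbons and one nitrogen. In that molecule C3 bears the methoxy group and a hydroxyl group made of O6 and the former H4.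

B: Which bonds have to change?

A: N8-C3 forms, and O6-H4 forms. C4-H4 breaks, and C9-N8 breaks. C3-O6 drops to a single bond, and C9-C4 rises to a double bond. The six atoms N8, C3, O6, H4, C4 and C9 make up the ring of the transition state.

B: So N8 gives up C9 and takes C3?

A: Yes, and the new ring closes on N8. C9 and C4 leave as the alkene, and H4 goes over to O6.

B: Give me a point on the path, with energies and bond orders.

A: For the numbers, unless something else is named, an energy here is an electronic energy at B3LYP-D3(BJ)/def2-SVP in the gas phase, and a barrier is counted from the minimum at the reactant end of the path. Also, by bond order is meant the Wiberg bond order in the IAO basis, by charge the IAO charge. Look at N8-C3 and C4-H4: at 2% of the stretch of the path in which the bonds change the electronic energy at B3LYP-D3(BJ)/def2-SVP in the gas phase is 23.4 kcal/mol above the minimum at the reactant end of the path, with N8-C3 at 2.08 Å (bond order 0.14), O6-H4 at 1.93 Å (0.03), C4-H4 at 1.09 Å (0.92), C9-N8 at 1.49 Å (0.96).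

B: Do the bonds change together or one after the other?

A: Along the path N8-C3 changes before O6-H4, and along the path N8-C3 changes before C4-H4. Along the path C4-H4 and O6-H4 change together.

B: How high does the path go?

A: The calculation gives a barrier in electronic energy above the minimum at the reactant end of the path at B3LYP-D3(BJ)/def2-SVP in the gas phase that comes to 84.1 kcal/mol. Beside it stands a barrier in electronic energy above the minimum at the reactant end of the path at ωB97M-V/def2-TZVP//B3LYP-D3(BJ)/def2-SVP in the gas phase that comes to 86.9 kcal/mol.

B: Where does the transition state lie?

A: The transition state comes at 63% of the stretch of the path in which the bonds change, and judged by how far the bond changes have come, the transition state is late.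

B: What do the four bonds look like there?

A: Take N8-C3, O6-H4, C4-H4 and C9-N8 in turn: at 63% of the stretch of the path in which the bonds change the electronic energy at B3LYP-D3(BJ)/def2-SVP in the gas phase is 84.1 kcal/mol above the minimum at the reactant end of the path, with N8-C3 at 1.56 Å (bond order 0.73), O6-H4 at 1.17 Å (0.48), C4-H4 at 1.47 Å (0.38), C9-N8 at 1.96 Å (0.45). The point at 63% of that stretch is not the path's end: its energy stands 29.3 kcal/mol above the minimum at the product end of the path. The step carries a reaction energy in electronic energy between the minima at the two ends of the path at B3LYP-D3(BJ)/def2-SVP in the gas phase that comes to 54.8 kcal/mol.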